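`[CH:4]#[N+:6][O-:2].FC(F)(F)[N:8]=[CH2:1]>>FC(F)(F)[N:8]1[CH:4]=[N:6][O:2][CH2:1]1`

`Br[C:4]#[N+:6][O-:2].FC(F)(F)[N:8]=[CH2:1]>>FC(F)(F)[N:8]1[C:4](Br)=[N:6][O:2][CH2:1]1`

As drawn, from left to right, either reaction is a 1,3-dipolar cycloaddition of a nitrile oxide to an imine.

The single difference between the two drawings sits on C4: the hydrogen member has a hydrogen atom there, the bromo member a bromine atom. C4 is the carbon end of the nitrile oxide. It is triple-bonded to N6, which carries the positive charge, and O2 at the other end carries the negative charge. The changed group is attached directly to a reacting atom, one that gains a bond. The partner is the same in both members: an imine with a methylene end, C1, double-bonded to N8, and a trifluoromethyl group on N8. Two bonds form, in both reactions alike: C4-N8 and O2-C1. The carbon end of the nitrile oxide takes the imine nitrogen, and its oxygen end takes the imine carbon. No bond breaks outright as drawn: C4-N6 drops to a double bond and N8-C1 drops to a single bond. The products are neutral five-membered rings running N8, C4, N6, O2, C1 and back to N8. In the ring C4 still bears its hydrogen or bromine, C1 is a methylene between O2 and N8, and the trifluoromethyl group stays on N8.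

At 1.0 kcal/mol or less a gap counts as too close to call; the numbers compared are electronic energies in the gas phase; the two barriers have one kind of zero: the separated molecules; one set of geometries, from B3LYP-D3(BJ)/def2-SVP, serves both levels.

For the hydrogen member the barrier at B3LYP-D3(BJ)/def2-SVP is 8.7 kcal/mol, for the bromo member it is 5.3 kcal/mol; the bromo member's is the lower by 3.4 kcal/mol.

At ωB97M-V/def2-TZVP one finds a barrier of 11.9 kcal/mol for the hydrogen member and of 8.5 kcal/mol for the bromo member; between the two lies a gap of 3.4 kcal/mol, the bromo member being the lower.

The change from B3LYP-D3(BJ)/def2-SVP to ωB97M-V/def2-TZVP moves the hydrogen member's barrier by +3.2 kcal/mol and the bromo member's by +3.2 kcal/mol: taken as the bromo member's barrier less the hydrogen member's, the gap is -3.4 kcal/mol before the change and after, no move to the tenth.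

Across 70 counted pairs of 61 reactions in this class, 4.0 kcal/mol is the median size of a barrier's move and 0.6 kcal/mol that of a gap's; eight of ten gaps move by 1.0 kcal/mol or less; 59 of the pairs have a gap that is called at B3LYP-D3(BJ)/def2-SVP: at ωB97M-V/def2-TZVP the order is kept in 45 of these, turned round in 1 and too close to call in 13; the count holds this pair too.

Where a further pair of the class comes in, take the gap at B3LYP-D3(BJ)/def2-SVP as the estimate of the gap at ωB97M-V/def2-TZVP, usually to within 1.0 kcal/mol; a barrier by itself moves by 4.0 kcal/mol in the median, at least twice as far as a gap (0.6 kcal/mol); the 1.0 kcal/mol comes from the spread of the gaps' moves and holds nothing of the error of either level.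

Here the gap moves by 0.0 kcal/mol and so lies within the 1.0 kcal/mol that eight of ten keep; the bromo member has the lower barrier at B3LYP-D3(BJ)/def2-SVP and at ωB97M-V/def2-TZVP alike: the order holds.

How often such an estimate holds was counted on some computed cases of the class; for further cases it may hold less often.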